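Let us begin with what sits around the reacting atoms in `c1(c(=O)c2ccc[n:9]c2n(-c2cc(Br)ccc2)c1)C(NCC(C)C)=O.[CH2:6](c1ccc(cc1)F)[Br:2]>>c1(C(NCC(C)C)=O)cn(-c2cccc(c2)Br)c2[n+:9](cccc2c1=O)[CH2:6]c1ccc(F)cc1.[Br-:2]`. N9 is a ring nitrogen with no substituent of its own. One of its two ring neighbours is the fused carbon that also bears the nitrogen carrying the bromophenyl group. C6 is a methylene carbon bonded to Br2 and to a fluorophenyl ring, with the fluorine para. In the product N9 bears a positive formal charge and Br2 is a bromide anion. So N9-C6 forms and C6-Br2 breaks. The drawing shows a displacement of halide from an alkyl halide by the ring nitrogen of a pyridine-type heteroarene.

What would we expect from the structures alone? The forecaster reasoned that two neutral molecules become a cation and an anion here. It reasoned that nothing would stabilise this separation, so the transition state should be late. It expected a well stretched C6-Br2 and a fairly short N9-C6. It thought the ring on C6 should spread the developing charge and make the transition state looser. The forecaster expected the twisted bromophenyl group near N9 to hamper the approach, which should push the barrier up and keep the forming bond somewhat longer. It also reasoned that attractive contacts between the two large partners should lower the barrier noticeably.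

Now the saddle point itself, beginning with the bond that breaks. The optimised structures have a C6-Br2 length of 1.96 Å at the path's reactant end and C6-Br2 measuring 2.71 Å at the transition state. On this bond, the forecast of 2.50 Å for C6-Br2 is 0.21 Å shorter than the calculated value. At the nitrogen we find N9-C6 of length 1.92 Å at the transition state, with N9-C6 measuring 1.51 Å at the path's product end. The blind forecast of 2.08 Å for N9-C6 at the saddle is 0.16 Å longer than the calculated value.

For the bonding itself, GFN2-xTB gave both the charges and the Wiberg bond orders. We read an N9-C6 bond order of 0.42 at the transition state and a C6-Br2 bond order of 0.36. Which partner is the giver of electrons? The substrate has given up charge at the transition state, and the fluorobenzyl bromide has taken up charge at the transition state.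

That leaves the height of the step. OrbMol v2 (a neural network potential) gave both energies and geometries. Gas-phase electronic energy is meant, counted from the separate molecules, unless said otherwise. For this step we have a barrier that comes to 31.2 kcal/mol. The blind guess of 23.0 kcal/mol for the barrier lies 8.2 kcal/mol under the calculated value. The path was followed from a single starting conformer. The potential aims to copy ωB97M-V with def2-TZVPD.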